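`COC[C:8]#[N+:9][N-:6][C:1]1=[C:7]([CH3:10])CCC1`

A methoxymethyl group sits on the nitrile carbon C8 and a methyl group on the ring carbon C7 in the reaction as drawn, `COC[C:8]#[N+:9][N-:6][C:1]1=[C:7]([CH3:10])CCC1>>COC/[CH:8]=[N:9]/[N:6]=[C:1]1/CCC[C:7]1=[CH2:10]`. As drawn, from left to right, this step is a [1,6] shift of hydrogen from a methyl group, cis to the dipole on the far carbon of the vinyl group, to the nitrile carbon of an N-vinyl nitrile imine, giving an azine. This shift is one of two rival steps of this nitrile imine, and this calculation does not show it to beat the other, ring closure to a 4H-pyrazole. The reactant holds a chain of C8, N9 and N6, with a triple bond N9-C8, a formal positive charge on N9 and a formal negative charge on N6. C8 bears no hydrogen in the reactant; its two neighbours are N9 and the methylene carbon of the methoxymethyl group. N6 is bonded to C1, a member of a five-membered ring with three methylene groups, and the double bond C7-C1 joins C1 to C7, the carbon that bears the methyl carbon C10. H10 is one of the three hydrogens on C10. The bond H10-C10 breaks and the new bond H10-C8 forms. C7-C1 drops to a single bond, C10-C7 rises to a double bond, C1-N6 rises to a double bond, and N9-C8 drops to a double bond. The product bears no formal charges: C8 holds the former H10 beside the methoxymethyl group, and C10 is a methylene end on the ring. Geometries from B3LYP-D3(BJ)/def2-SVP; on them electronic energies in the gas phase, barriers from the reactant at its lowest located minimum. At B3LYP/def2-SVP this step's barrier is 28.4 kcal/mol, at B3LYP-D3(BJ)/def2-SVP 26.9 kcal/mol: a move by -1.5 kcal/mol. In its class 99 steps are computed alike, median move -2.5 kcal/mol; eight of ten of those steps lie between -3.3 kcal/mol and -0.9 kcal/mol: this step lies inside that span. Take what B3LYP/def2-SVP gives for the barrier of a next step computed alike, add the class's median, and the result estimates the B3LYP-D3(BJ)/def2-SVP barrier within an allowance of 1.6 kcal/mol: eight of ten or more of the steps counted came within the allowance. By themselves this step's two barriers differ by 1.5 kcal/mol; the class's median added gives a sum of 25.9 kcal/mol, 1.0 kcal/mol away: within the allowance. The 99 steps counted include this step.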